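What did the forecaster have in hand, and what was kept from it? It had the open chain `N[C:9](=[O:8])/[C:1](N)=[C:2](\N)O`, the ring `N[C:9]1=[C:1](N)[C@:2](N)(O)[O:8]1`, the list of bonds that change, and the method. It had no energy, no length and no bond order from the calculation.

The drawn structures say this much to anyone. O8 is the carbonyl oxygen on C9, and C2 is the carbon that bears an amino group and a hydroxyl group. C2-O8 forms, so a ring of four atoms closes: C9, C1, C2 and O8. C2-C1 drops to a single bond, C9-C1 rises to a double bond, and C9-O8 drops to a single bond. No bond breaks.

How did the reasoning go from there? The forecaster reasoned that the open chain would draw stability from delocalization of its amino and hydroxyl groups through to the carbonyl group, and that this would be given up once C2 became tetrahedral. It thought the small ring should lie clearly above the open chain in energy. The forecaster argued that the carbonyl oxygen would be a poor nucleophile toward such a carbon. The forecaster concluded that a closure of this kind should pass a transition state resembling the product, with the ring largely made and the new carbon-oxygen distance expected close to its final value. For the barrier, the forecaster held that four-electron closures to four-membered rings would be costly in themselves, and that the lost delocalization would add to the cost.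

What has to be known to test this? To begin with, the geometry of the saddle point. The calculation gives C2-O8 at 1.93 Å at the transition state, and the reacting atoms form the ring of four there. The mode that carries the molecule across has a single imaginary frequency of 222i cm-1. For scale, the calculation gives C2-O8 at 1.58 Å at the product end of the path.

How much of a bond is that distance? A convention is needed here: the bond orders are of Wiberg's kind, in the IAO basis and the charges are IAO charges, at B3LYP-D3(BJ)/def2-SVP. The calculation finds C2-O8 with a bond order of 0.41 at the transition state, and by this count C2-O8 has made 56% of its change in bond order. What of the three bonds around it? The calculation gives C2-C1 with a bond order of 0.96, C9-C1 with a bond order of 1.42 and C9-O8 with a bond order of 1.22. As for the course of the path, along the path the bonds change in one stage.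

Does charge move between the two atoms that join? At the start the calculation puts 0.33 e on C2 at the reactant end of the path and -0.54 e on O8. At the saddle point it puts 0.46 e on C2 at the transition state and -0.56 e on O8.

Now the energies, and again a convention stands in front: unless something else is named, an energy here is an electronic energy at ωB97M-V/def2-TZVP on geometries from B3LYP-D3(BJ)/def2-SVP in the gas phase, and a barrier is counted from the minimum at the reactant end of the path. How high is the saddle point, and how much does the answer hang on the functional? By the calculation, on this one geometry the barrier in electronic energy above the minimum at the reactant end of the path in the gas phase comes to 51.8 kcal/mol at B3LYP-D3(BJ)/def2-SVP, 50.4 kcal/mol at M06-2X/def2-TZVP and 48.1 kcal/mol at ωB97M-V/def2-TZVP. Where does the ring itself lie? The calculation gives a reaction energy of 43.5 kcal/mol in electronic energy between the minima at the two ends of the path at ωB97M-V/def2-TZVP//B3LYP-D3(BJ)/def2-SVP in the gas phase.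

That leaves the three commitments, taken one at a time. On the distance: the blind forecast of 1.95 Å for C2-O8 at the transition state came out 0.02 Å too long, which counts as a hit. On the place of the saddle point along the path: the blind forecast that the transition state would be late does not hold: this is a central transition state. On the height: the blind forecast of 40.0 kcal/mol for the barrier in electronic energy above the minimum at the reactant end of the path at ωB97M-V/def2-TZVP//B3LYP-D3(BJ)/def2-SVP in the gas phase came out 8.1 kcal/mol too low.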